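Notes to self on a forecast-versus-calculation check. What the forecaster could see: the two drawn reactants, the drawn product, the list of bonds that change, and what was being asked. What it could not see: any energy, length or bond order from the calculation.

The reaction is `Cl[C:6]#[N+:4][O-:8].CO[C:3]1=[CH:1]CCC1=O>>CO[C@@:3]12C(=O)CC[C@@H:1]1[C:6](Cl)=[N:4][O:8]2`. To fix the names, partner A is `[O-:8][N+:4]#[C:6]Cl`, which bears N4, C6 and O8, and partner B is `CO[C:3]1=[CH:1]CCC1=O`, which bears C1 and C3. Reading the drawings only: C6 carries the chlorine and sits at one end of the three-atom unit C6, N4, O8, with the formally negative O8 at the other end. In the other molecule C3 carries the methoxy group and is the ring neighbour of the ketone carbon, and C1 carries a hydrogen. C6-C1 forms and O8-C3 forms, so a new five-membered ring is fused onto the cyclopentanone. C1-C3 drops to a single bond, and C6-N4 drops from a triple to a double bond.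

Now the forecast. The forecaster reasoned that additions of this kind of three-atom unit to an alkene should be intrinsically easy. It argued that this alkene is trisubstituted and that a quaternary centre at C3 has to be made, which should cost something. It also thought that the push-pull pattern of methoxy group and ketone would not pair strongly with either end of the other molecule. The forecaster assumed that some entropy would already be paid in the complex, and on balance it expected a moderate free-energy barrier. For the geometry, the forecaster expected good overlap at C6 and C1 since it judged both termini to be open. It expected O8-C3 to be the longer contact at the saddle point because the methoxy group and the carbonyl stand at C3. The forecaster reasoned that oxygen-carbon bonding should develop slowly in such additions. With much bonding still to come, it expected an early saddle point.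

On to the computed geometry, where the reacting atoms form a ring of five atoms. The optimised saddle point has C6-C1 at 2.28 Å at the transition state. For this carbon-carbon contact, the forecast of 2.15 Å for C6-C1 was 0.13 Å too short, which counts as a hit. The other contact comes out as O8-C3 at 2.70 Å. The forecast of 2.50 Å for O8-C3 was 0.20 Å too short. For reference, the finished ring shows C6-C1 at 1.50 Å at the product end of the path and O8-C3 at 1.46 Å.

How far has the bonding come? A convention for later reading: bond orders are Wiberg bond orders in the IAO basis and charges are IAO charges, at B3LYP-D3(BJ)/def2-SVP. In those terms C6-C1 has covered 23% of the way to its product bond order at the transition state, and O8-C3 has covered 10% of the way to its product bond order. Also worth noting down: on average the two forming bonds stand at 16% of their change in bond order. As to where the saddle point lies on the path, the blind forecast that the transition state would be early holds: the saddle point is early.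

Energies next, and again a convention: barriers are counted from the complex of the two partners; unless something else is named they are given in free energy (low modes after Grimme, 1 atm), in the gas phase, at ωB97M-V/def2-TZVP//B3LYP-D3(BJ)/def2-SVP. A decomposition is available for the two molecules: the 10.4 kcal/mol of electronic energy to distort partner A, the 3.3 kcal/mol of electronic energy to distort partner B and the electronic interaction energy of -13.6 kcal/mol between them add up to the barrier of 0.1 kcal/mol in electronic energy above the separated molecules at B3LYP-D3(BJ)/def2-SVP in the gas phase. The whole reaction has a -50.0 kcal/mol reaction energy in free energy (low modes after Grimme, 1 atm) between the minima at the two ends of the path at ωB97M-V/def2-TZVP//B3LYP-D3(BJ)/def2-SVP in the gas phase. The climb itself comes out as a barrier of 11.7 kcal/mol in free energy (low modes after Grimme, 1 atm) above the complex of the two partners at ωB97M-V/def2-TZVP//B3LYP-D3(BJ)/def2-SVP in the gas phase. On that number, the blind forecast of 20.0 kcal/mol for the barrier in free energy (low modes after Grimme, 1 atm) above the complex of the two partners at ωB97M-V/def2-TZVP//B3LYP-D3(BJ)/def2-SVP in the gas phase was 8.3 kcal/mol too high.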